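Let us start with what the forecaster could see, and what it could not. It had the two drawn structures on the board, `C[C@H:8]1[CH2:9][C@@:7]1(N)[CH:6]=O` going to `C[C@H:8]([CH:6]=O)[C:7](N)=[CH2:9]`, the list of bonds that change, and the question. No calculated number was in front of it.

We read the drawing ourselves before we go on. The reactant is a three-membered ring of C7, C8 and C9. C7 carries the amino group and the formyl carbon C6. C8 carries the methyl group, and C9 is the methylene corner. In the product the ring is gone. C8-C6 forms, so the formyl group now sits on the carbon with the methyl group. C7-C6 breaks, and C8-C9 breaks. C7-C9 rises to a double bond, with the amino group still on C7. The reacting atoms C6, C7, C8 and C9 make up a ring of four atoms at the saddle point.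

Now the forecast. The forecaster pictured the ring opening and the shift of the formyl group as one motion. It reasoned that the amino group would steady whatever positive or radical character builds up on C7 while C6 leaves. The forecaster thought the carbonyl could take up electron density while C6 bridges C7 and C8. It reasoned that two strong single bonds would have to give way at once, with one single bond and one pi bond as the return, so the cost of the climb should be set by that imbalance. The forecaster judged the step to be exothermic but heavy in bond reorganisation, and it concluded that the saddle point would be central. For the geometry it expected C7-C6 to be stretched while C6 starts to bond to C8, and it expected C8-C9 to be stretched somewhat further as the ring flattens.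

We turn to the optimised structures, and we take the geometry bond by bond. The migrating carbon starts with C7-C6 at 1.49 Å at the reactant end of the path. At the top of the path we find C7-C6 at 1.67 Å at the transition state. On that length, the forecast of 2.00 Å for C7-C6 is 0.33 Å longer than the calculated value.

The ring bond comes next. We begin with C8-C9 at 1.49 Å at the reactant end of the path. The saddle point has C8-C9 at 2.28 Å at the transition state. The forecast of 2.10 Å for C8-C9 is 0.18 Å shorter than the calculated value.

What about the new bond? The saddle point shows C8-C6 at 1.51 Å, and the path ends with C8-C6 at 1.53 Å at the product end of the path.

Lengths are one way to ask how far each bond has come, and bond orders are another. A word on definitions for the board: bond orders are Wiberg bond orders in the IAO basis and charges are IAO charges, at B3LYP-D3(BJ)/def2-SVP. For the new bond, C8-C6 stands at 98% of its change in bond order at the transition state. For the ring bond, C8-C9 stands at 62% of its change in bond order. For the bond that lets the formyl group go, C7-C6 stands at 33% of its change in bond order. The bond between C7 and C9 shows a bond order of 1.44 for C7-C9. Over the whole set, the three forming and breaking bonds have made 64% of their change in bond order on average. We also note a synchronicity of 0.74 at the transition state. As for where the saddle point lies between the two ends, the blind forecast that the transition state would be central does not hold: the saddle point is late.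

How do the charges on the four atoms look? We set each atom beside itself. The formyl carbon goes from C6 with a charge of 0.24 e at the reactant end of the path to C6 with a charge of 0.16 e at the transition state. The carbon with the amino group has C7 with a charge of 0.06 e at the reactant end of the path and then C7 with a charge of 0.14 e at the transition state.

Only the energies are left. The convention we write at the edge of the board: barriers are counted from the minimum at the reactant end of the path; unless something else is named they are given in electronic energy, in the gas phase, at M06-2X/def2-TZVP//B3LYP-D3(BJ)/def2-SVP. Between the two ends, the calculation finds a reaction energy of -5.0 kcal/mol in electronic energy between the minima at the two ends of the path at M06-2X/def2-TZVP//B3LYP-D3(BJ)/def2-SVP in the gas phase. How high is the climb? We check how it depends on the functional: keeping the structures of the saddle point and of the minima on both sides as B3LYP-D3(BJ)/def2-SVP gave them, the barrier in electronic energy above the minimum at the reactant end of the path in the gas phase is 63.4 kcal/mol at B3LYP-D3(BJ)/def2-SVP, 65.0 kcal/mol at ωB97M-V/def2-TZVP and 65.9 kcal/mol at M06-2X/def2-TZVP. On the height of the climb, the blind forecast of 45.0 kcal/mol for the barrier in electronic energy above the minimum at the reactant end of the path at M06-2X/def2-TZVP//B3LYP-D3(BJ)/def2-SVP in the gas phase lies 20.9 kcal/mol under the calculated value.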